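The question is how high the barrier of the step `O=C(C(F)(F)F)[C:4](/[CH:3]=[CH:7]/COC[CH:5]=[CH2:2])=[CH2:1]>>O=C(C(F)(F)F)[C:4]1=[CH:3][C@H:7]2COC[C@H:5]2[CH2:2][CH2:1]1` stands, how long C7-C5 and C1-C2 are at its transition state, and where on the path that transition state lies.

The forecaster reasoned that the trifluoroacetyl group on C4 would deplete the diene running from C1 through C4 and C3 to C7. As drawn, from left to right, this step is an intramolecular Diels-Alder reaction.

The drawing gives the rest of the cast. C5 and C2 are the two carbons of the terminal alkene, and C5 is tied to C7 through a tether of two methylene groups around the ether oxygen. Two bonds form, C7-C5 and C1-C2. C7-C3, C4-C1 and C5-C2 drop to single bonds, and C3-C4 rises to a double bond. The trifluoroacetyl group stays on C4 throughout. The product holds a five-membered ring with the oxygen in it and a six-membered carbocycle, and the two rings share one bond. The transition state asked about has the cis ring fusion.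

The forecaster reasoned that the alkene carried no activating substituent and that the electronic pairing would be mismatched. It reasoned that such a mismatch would weaken the stabilisation at the transition state and raise the barrier. It argued that the tether would offset this cost in part through its advantage in entropy.

For the geometry, the forecaster reasoned that the short tether would press C7 and C5 together. To the forecaster the five-membered ring was the tighter constraint. C7-C5 should thus be the shorter of the two contacts at the transition state, and C1-C2 should be the longer one. The forecaster thought that the acyl group on C4 would push in the same direction. Both new bonds should still be long at that point, and the diene should be only partly bent. The transition state should therefore be central, neither early nor late.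

The energy comes next, and barriers are counted from the reactant at its lowest located minimum; unless something else is named they are given in enthalpy, in the gas phase, at ωB97M-V/def2-TZVP//B3LYP-D3(BJ)/def2-SVP. The calculation gives a 19.2 kcal/mol barrier in enthalpy above the reactant at its lowest located minimum at ωB97M-V/def2-TZVP//B3LYP-D3(BJ)/def2-SVP in the gas phase. The blind forecast of 24.0 kcal/mol for the barrier in enthalpy above the reactant at its lowest located minimum at ωB97M-V/def2-TZVP//B3LYP-D3(BJ)/def2-SVP in the gas phase came out 4.8 kcal/mol too high. Over the whole step the energy balance is a reaction energy in enthalpy between the separate, relaxed molecules of the two sides at ωB97M-V/def2-TZVP//B3LYP-D3(BJ)/def2-SVP in the gas phase that comes to -43.0 kcal/mol.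

Turning to the geometry, the optimised structure of the saddle point has a C7-C5 distance of 2.42 Å at the transition state. The forecast of 2.15 Å for C7-C5 came out 0.27 Å too short. The partner bond appears as a C1-C2 distance of 2.16 Å. The forecast of 2.35 Å for C1-C2 came out 0.19 Å too long. The two new bonds then measure a C7-C5 distance of 1.55 Å at the product end of the path and a C1-C2 distance of 1.53 Å.

Placing the saddle point on the path takes a scale, and here by bond order is meant the Wiberg bond order in the IAO basis, by charge the IAO charge, at B3LYP-D3(BJ)/def2-SVP. The two forming bonds stand as C7-C5 with a bond order of 0.23 at the transition state and C1-C2 with a bond order of 0.40. In the old diene frame the computed structure has C3-C4 with a bond order of 1.27, C7-C3 with a bond order of 1.59 and C4-C1 with a bond order of 1.42. The alkene bond appears as C5-C2 with a bond order of 1.55. C7-C5 has covered 23% of the way to its product bond order, and C1-C2 has covered 39% of the way to its product bond order. On average the two forming bonds stand at 31% of their change in bond order. The path has a single stage. The blind forecast that the transition state would be central does not hold: the saddle point is early.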